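`C[CH:1]=[C:6]=O.C[Si](C)(C)OC[CH:8]=[O:4]>>C[Si](C)(C)OC[C@@H:8]1[C@@H:1](C)[C:6](=O)[O:4]1`

`O=[C:6]=[CH:1]F.C[Si](C)(C)OC[CH:8]=[O:4]>>C[Si](C)(C)OC[C@H:8]1[C@H:1](F)[C:6](=O)[O:4]1`

Taken from left to right as drawn, the one reaction is a [2+2] cycloaddition of a ketene with a carbonyl compound to a beta-lactone and so is the other.

The single change between the two drawings: the group on C1, a methyl group in the methyl member and a fluoro group in the fluoro member. Left-hand side of each reaction: two separate molecules. One is the ketene, with C1 double-bonded to C6 and C6 double-bonded to its oxygen. The other is the aldehyde, shared by both members, with C8 double-bonded to O4 and a trimethylsilyl ether on the carbon next to C8. Right-hand side of each: one molecule, the beta-lactone. Its ring has four members. Round that ring the atoms are C1, C6, O4 and C8. Two bonds are new on the right-hand side, alike for both members: C1-C8 forms and C6-O4 forms. Two double bonds of the left-hand side are gone as double bonds: C1-C6 drops to a single bond, and C8-O4 drops to a single bond. The changed group sits directly on C1, one of the atoms whose bonds change. On the left-hand side C1 is the ketene's end carbon; on the right-hand side it is the ring carbon bonded to both C6 and C8.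

The four numbers rest on the structures optimised at B3LYP-D3(BJ)/def2-SVP, on which the harmonic frequencies are computed at the same level; neither the level nor the medium changes: each number is a reaction energy at B3LYP-D3(BJ)/def2-SVP in the gas phase; two reaction energies within 1.0 kcal/mol of each other are too close to call; otherwise the more negative one is named as the lower; right-hand side less left-hand side, taken between the separate, relaxed molecules of the two sides: that is either member's reaction energy; free energy is meant at 298.15 K, with each molecule as an ideal gas at 1 atm; a product that is one molecule has less free motion than the two reactants had, and only the free energy counts that loss of entropy. The methyl member's reaction energy in electronic energy amounts to -37.1 kcal/mol, the fluoro member's to -47.1 kcal/mol; the fluoro member's reaction energy is the lower of the two, by 10.0 kcal/mol. Taken in free energy, the reaction energy is -18.2 kcal/mol in the methyl member's case and -28.7 kcal/mol in the fluoro member's: the fluoro member is lower in reaction energy by 10.5 kcal/mol. The difference, the fluoro member's reaction energy less the methyl member's, is what a formal exchange would cost or give: the fluoro member's reaction forwards together with the methyl member's backwards. The step from electronic energy to free energy changes the reaction energy of the methyl member by +18.9 kcal/mol and that of the fluoro member by +18.4 kcal/mol; the difference between the two changes by 0.5 kcal/mol, from -10.0 kcal/mol to -10.5 kcal/mol. The count for this class covers 461 pairs built from 357 reactions: this change of the kind of energy shifts a reaction energy by 18.1 kcal/mol and the difference within a pair by 0.3 kcal/mol, median sizes; in eight pairs out of ten the difference changes by at most 0.7 kcal/mol; for the 393 pairs that can be ranked in electronic energy, the ranking in free energy is the same in 378, reversed in none and too close to call in 15; this pair was itself counted. If the pair is a new one of this class, carry the difference in electronic energy over unchanged; eight times out of ten the difference in free energy lies within 0.7 kcal/mol of that; of the 393 ranked pairs the ranking survives in 378; for a single reaction energy the median shift is 18.1 kcal/mol, two times the difference's 0.3 kcal/mol or more; whether the harmonic treatment is right in itself, these counts do not say. This pair's own difference changes by 0.5 kcal/mol between the two settings, within the rule's 0.7 kcal/mol; the ranking is the same both times: the fluoro member lies lower in electronic energy and in free energy.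

How often such an estimate holds was counted on some computed cases of the class; for further cases it may hold less often.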